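Start at the reactant end of the path, with every bond still as drawn on the left of this step: `CC(=O)[CH2:8][C@H:1](c1ccccc1)[O:4][C:3](C)=[O:5]>>CC(=O)/[CH:8]=[CH:1]/c1ccccc1.C[C:3](=[O:4])[OH:5]`. The step drawn here, read from left to right, is an ester pyrolysis (syn elimination of an acid from a carboxylic or carbonic ester).

Note to self: read the left side atom by atom. The reactant `CC(=O)[CH2:8][C@@H:1]([O:4][C:3](C)=[O:5])c1ccccc1` is an acetate ester with a ketone two carbons away from the ester oxygen. C1 is its stereocentre and carries four things: one hydrogen, the phenyl group, the ester oxygen O4 and C8. C8 is a methylene carbon lying between C1 and the acetyl group, and H8 is one of its two hydrogens. The carbon that loses the hydrogen therefore bears the ketone's acetyl group, and the carbon that loses the oxygen bears the phenyl group. O4 is joined to C3, and C3 carries a methyl group and the doubly bonded oxygen O5.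

Now the right side, which has two molecules. The enone `CC(=O)/[CH:8]=[CH:1]/c1ccccc1` has C8 and C1 doubly bonded and drawn trans, with the acetyl group on C8 and the phenyl group on C1. C1 is a stereocentre no longer. The other product, `C[C:3](=[O:4])[OH:5]`, is acetic acid, and it contains C3, O4, O5 and H8.

Which bonds have to change? H8 moves from carbon to oxygen: H8-C8 breaks and H8-O5 forms. The ester oxygen comes off carbon as well: C1-O4 breaks. Three bonds change order. C8-C1 rises to a double bond, O4-C3 rises to a double bond, and C3-O5 drops to a single bond. C3 keeps both of its oxygens throughout, but they swap roles: O5, the carbonyl oxygen of the ester, ends up bearing the hydrogen in the acid, while O4, the single-bonded oxygen of the ester, ends up as the carbonyl oxygen of the acid. The acetyl group, the phenyl group and the methyl group on C3 have no bond among those that change.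

At the saddle point the reacting atoms H8, O5, C3, O4, C1 and C8 form a ring of six atoms, and the ketone's carbonyl group lies s-cis to the forming C8-C1 double bond.

Energies are electronic, at B3LYP-D3(BJ)/def2-SVP in the gas phase, counted from the minimum at the reactant end of the path; how far a bond has come means the share made of its change in Wiberg bond order between the path's two ends. The barrier comes to 33.1 kcal/mol, the reaction energy to +1.9 kcal/mol. At the saddle point H8-O5 measures 1.26 Å (bond order 0.40), H8-C8 measures 1.35 Å (bond order 0.43) and C1-O4 measures 1.93 Å (bond order 0.41). 52%: so far, on the mean, the three forming and breaking bonds have come at the saddle point; over 68 steps of the class, computed alike, the median is 53%, and the middle eight tenths run from 50% to 55%: this step lies inside that span. Halved at the median of their reaction energies, +9.2 kcal/mol, these steps show a median of 52% at the saddle points of the less uphill half and of 54% in the other half: 2 points apart, the less uphill half the less far along, but step by step the tie is weak (a correlation of +0.36 between reaction energy and progress; under +0.50): in this class the two halves do not part clearly; this step is of the less uphill half. Three classes, computed alike and ordered by their median reaction energies, each with that median and, behind it, the median of how far the bonds have come at its saddle points: 357 steps of the kind a 1,3-dipolar cycloaddition of a nitrile sulfide to an alkyne: -75.0 kcal/mol, 18%; 210 steps of the kind an electrocyclic ring opening of a cyclobutene: -9.5 kcal/mol, 45%; this step's own class, 68 steps: +9.2 kcal/mol, 53%. In this step's class the bonds have come within 3 points of the class's median in eight of ten or more of the steps: so much to allow for on a next step of the class.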